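`[N-:8]=[N+:1]=[O:4].CCOC[C:5]#[CH:6]`

What happens to the atoms when nitrous oxide adds across this alkyne?

The ring in which the bonds change has five atoms, O4, N1, N8, C6 and C5, and the step as drawn is `[N-:8]=[N+:1]=[O:4].CCOC[C:5]#[CH:6]>>CCOC[c:5]1[o:4][n:1][n:8][cH:6]1`. The step drawn here, read from left to right, is a 1,3-dipolar cycloaddition of nitrous oxide to an alkyne. On the left stand two molecules. Nitrous oxide is a chain of three atoms, with O4 at one end, the negatively charged N8 at the other and the positively charged N1 between them. Its partner is ethyl propargyl ether, a terminal alkyne: C6 carries the hydrogen and C5 carries the ethoxymethyl group. On the right stands one molecule, an oxadiazole with no formal charges. Two bonds form, O4-C5 and N8-C6, and each joins an end of the chain to an alkyne carbon. No pair of bonded atoms comes apart. O4-N1 drops to a single bond. C5-C6, triple on the left, is a double bond of the ring on the right.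

Geometries, harmonic frequencies and energies are all computed at B3LYP-D3(BJ)/def2-SVP in the gas phase; each reaction energy is the difference between the separate, relaxed molecules of the two sides: what the product side has, less what the reactant side has; the class is one in which two molecules become one. The electronic reaction energy of this step, -46.7 kcal/mol, becomes -43.1 kcal/mol with zero-point energy: the correction amounts to +3.6 kcal/mol. Zero-point energy is what vibrations hold even at absolute zero, and the correction is its change from the reactant side to the product side; one molecule made from two has more vibrations than the two had together. For the 30,156 computed steps of whatever class in which two molecules become one, the largest with 28 non-hydrogen atoms, the corrections have +4.5 kcal/mol as their median, and four in five of them lie from +3.4 kcal/mol to +5.6 kcal/mol; where no class is known, the rule by the count of molecules serves: add 4.5 kcal/mol to the electronic reaction energy and keep a margin of 1.1 kcal/mol. That count is mostly of cycloadditions, though, and a whole class of any kind can lie outside its margin. The 119 steps counted for this class have their median correction at +3.6 kcal/mol, and four in five of the corrections lie between +3.3 kcal/mol and +3.8 kcal/mol; the step told here stands inside that range. Knowing the class sharpens the estimate: add 3.6 kcal/mol to the electronic reaction energy of a further step to reach the one with zero-point energy, margin 0.3 kcal/mol, that range's farthest reach from its median, which covers at least four in five of the counted steps; such a margin covers the correction alone and says nothing of how accurate either reaction energy is. Worked on this step, the rule by the count of molecules gives -42.2 kcal/mol; the calculation has -43.1 kcal/mol; the two lie 0.9 kcal/mol apart, inside the count's margin of 1.1 kcal/mol. With the class's median, -46.7 kcal/mol plus 3.6 kcal/mol, the estimate for this step, -43.1 kcal/mol, meets the computed value to the tenth; on this step the class's rule is the closer of the two.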